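The step joins two partners: `FC(F)(F)c1ccc([N:5]=[N+:7]=[N-:2])cc1.FC(F)C[C:8]#[CH:9]>>FC(F)C[c:8]1[n:5](-c2ccc(C(F)(F)F)cc2)[n:7][n:2][cH:9]1`. On the left stands an aryl azide. The nitrogen N5 carries a benzene ring, and that ring bears a trifluoromethyl group at the position opposite N5. N5 is joined to N7, and N7 to the terminal nitrogen N2, with a formal positive charge on N7 and a formal negative charge on N2. The second partner is a terminal alkyne: C9 carries a hydrogen, while C8 carries a methylene group, and that methylene is bonded to a carbon with two fluorines. Two bonds form, N5-C8 and N2-C9, and they close a five-membered ring of N5, N7, N2, C9 and C8 in the product. The aryl group stays on N5, next to C8 with its side chain, and C9 keeps its hydrogen. As drawn, from left to right, this step is a 1,3-dipolar cycloaddition of an azide to an alkyne.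

The drawing leaves the energies open. How high is the saddle point between the complex of the two partners and the product? By how much does that height differ when the same structures are evaluated at other levels? And what reaction energy does each level assign? The saddle point and the minima on both sides were optimised at B3LYP-D3(BJ)/def2-SVP; each other level discussed in this case is a single point on those structures. The level is B3LYP-D3(BJ)/def2-SVP in the gas phase, the energies are given in electronic energy and a barrier is counted from the complex of the two partners, unless something else is named. For this step the calculation gives a barrier of 20.7 kcal/mol at B3LYP-D3(BJ)/def2-SVP in the gas phase, in electronic energy, above the complex of the two partners. On those same structures, another level assigns the saddle point a barrier of 21.9 kcal/mol at PBE0-D3(BJ)/def2-TZVP//B3LYP-D3(BJ)/def2-SVP in the gas phase, in electronic energy, above the complex of the two partners. The two remaining levels use one functional with two basis sets. With the first of them, the step has a barrier of 23.5 kcal/mol at M06-2X/6-31G(d)//B3LYP-D3(BJ)/def2-SVP in the gas phase, in electronic energy, above the complex of the two partners. The second brings a barrier of 26.6 kcal/mol at M06-2X/6-311+G(d,p)//B3LYP-D3(BJ)/def2-SVP in the gas phase, in electronic energy, above the complex of the two partners.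

Now the reaction energies, in the same order of levels. The step comes out with a -62.5 kcal/mol reaction energy at B3LYP-D3(BJ)/def2-SVP in the gas phase, in electronic energy, between the minima at the two ends of the path. The next level in the order assigns a -67.4 kcal/mol reaction energy at PBE0-D3(BJ)/def2-TZVP//B3LYP-D3(BJ)/def2-SVP in the gas phase, in electronic energy, between the minima at the two ends of the path. After it stands a -69.0 kcal/mol reaction energy at M06-2X/6-31G(d)//B3LYP-D3(BJ)/def2-SVP in the gas phase, in electronic energy, between the minima at the two ends of the path. The order closes with a -62.2 kcal/mol reaction energy at M06-2X/6-311+G(d,p)//B3LYP-D3(BJ)/def2-SVP in the gas phase, in electronic energy, between the minima at the two ends of the path.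

What remains is the shift of each single-point barrier against the level at which the structures were optimised. Taking the levels once more in that order, set against B3LYP-D3(BJ)/def2-SVP, PBE0-D3(BJ)/def2-TZVP//B3LYP-D3(BJ)/def2-SVP raises the barrier, counted from the complex of the two partners, by 1.2 kcal/mol; both barriers are in electronic energy in the gas phase. The next level brings a shift of its own: set against B3LYP-D3(BJ)/def2-SVP, M06-2X/6-31G(d)//B3LYP-D3(BJ)/def2-SVP raises the barrier, counted from the complex of the two partners, by 2.8 kcal/mol; both barriers are in electronic energy in the gas phase. Last, set against B3LYP-D3(BJ)/def2-SVP, M06-2X/6-311+G(d,p)//B3LYP-D3(BJ)/def2-SVP raises the barrier, counted from the complex of the two partners, by 5.9 kcal/mol; both barriers are in electronic energy in the gas phase.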